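`C[C:1](=[CH2:4])[CH-:7][N+:6]#[C:2]c1ccccc1`

Note to self: start with what sits where. C2 carries the phenyl group and is bound to N6. C4 is a methylene end, double-bonded to C1, and C1 also carries the methyl group. C7 has one hydrogen and the formal negative charge, and it links C1 to N6, which has the formal positive charge. The step as drawn: `C[C:1](=[CH2:4])[CH-:7][N+:6]#[C:2]c1ccccc1>>C[C:1]1=[CH:7][N:6]=[C:2](c2ccccc2)[CH2:4]1`

As drawn, from left to right, this step is a 1,5-electrocyclisation of a C-vinyl nitrile ylide.

Reading the two sides against each other: C2-C4 forms, and it is the one new bond. The product has a five-membered ring made of C1, C7, N6, C2 and C4. C1-C4 drops to a single bond and C7-C1 rises to a double bond. C2-N6 is drawn triple on the left and double on the right.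

The saddle point and the minima on both sides were optimised at B3LYP-D3(BJ)/def2-SVP; the other two levels are single points on those geometries. How high is the saddle point above the reactant at the optimisation level? What do B3LYP-D3(BJ)/6-31G(d) and M06-2X/6-311+G(d,p) give on the same structures? And how far does each of them sit from the geometry's own level?

From here on, the setting, unless another is named: electronic energy, B3LYP-D3(BJ)/def2-SVP, the gas phase; a barrier is measured from the reactant at its lowest located minimum. The calculation puts the climb to the saddle point at a 12.8 kcal/mol barrier at B3LYP-D3(BJ)/def2-SVP in the gas phase, in electronic energy, above the reactant at its lowest located minimum. The first single point yields an 11.7 kcal/mol barrier at B3LYP-D3(BJ)/6-31G(d)//B3LYP-D3(BJ)/def2-SVP in the gas phase, in electronic energy, above the reactant at its lowest located minimum. The other single point comes to a 13.1 kcal/mol barrier at M06-2X/6-311+G(d,p)//B3LYP-D3(BJ)/def2-SVP in the gas phase, in electronic energy, above the reactant at its lowest located minimum.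

Now the reaction energies, for the product `CC1=CN=C(c2ccccc2)C1`. Starting again with the optimisation level, the calculation has a -42.4 kcal/mol reaction energy at B3LYP-D3(BJ)/def2-SVP in the gas phase, in electronic energy, between the reactant and the product, each at its lowest located minimum. The first single point yields a -44.4 kcal/mol reaction energy at B3LYP-D3(BJ)/6-31G(d)//B3LYP-D3(BJ)/def2-SVP in the gas phase, in electronic energy, between the reactant and the product, each at its lowest located minimum. The other one comes to a -47.4 kcal/mol reaction energy at M06-2X/6-311+G(d,p)//B3LYP-D3(BJ)/def2-SVP in the gas phase, in electronic energy, between the reactant and the product, each at its lowest located minimum.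

Then the shifts in the barrier, in the same order of levels. With B3LYP-D3(BJ)/def2-SVP as the reference, B3LYP-D3(BJ)/6-31G(d)//B3LYP-D3(BJ)/def2-SVP gives a barrier, counted from the reactant at its lowest located minimum, that is 1.1 kcal/mol lower, in electronic energy in the gas phase. With B3LYP-D3(BJ)/def2-SVP as the reference, M06-2X/6-311+G(d,p)//B3LYP-D3(BJ)/def2-SVP moves the barrier, counted from the reactant at its lowest located minimum, by no more than 0.3 kcal/mol, which counts as about the same, in electronic energy in the gas phase.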